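Which bonds have to be made and broken, and between which named atoms? The drawn reaction carries the labels: `C[CH:9](O)CC(N)(N)[C:1](=O)[OH:3]>>C[C:9]1(O)CC(N)(N)[C:1]1=O.[OH2:3]`.

This step is classed by the bonds that change in it: a carbon-carbon bond forms, a hydrogen-oxygen bond forms, a carbon-hydrogen bond breaks and a carbon-oxygen bond breaks; the other members are steps that start from one molecule, taken from two public data sets and computed anew, that share this pattern. Of a structure only the changing bonds, and which of them have an atom in common, decide on membership; 10 non-hydrogen atoms is the largest member's size.

What is the starting molecule? It is one open chain of five carbons. At one end stands C1, the carbon of a carboxylic acid group, which bears a doubly bonded oxygen and the hydroxyl oxygen O3. Next along the chain stands a carbon with two amino groups, then a methylene carbon, then C9. This is an alcohol carbon: it bears a hydroxyl group, a methyl group and the hydrogen H9.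

What has to happen between these atoms? C9 and C1 have two carbons between them in the chain, and C9-C1 forms. At the acid group, C1-O3 breaks. At the alcohol carbon, C9-H9 breaks. O3-H9 forms in the same step.

Which atoms make up the reacting ring? At the saddle point C9, H9, O3 and C1 form a ring of four atoms.

What is new in the two products? `C[C:9]1(O)CC(N)(N)[C:1]1=O` holds a ring of four carbons: C9-C1 closes it. C9 now bears C1 where H9 stood, and C1, with its doubly bonded oxygen, is a ketone carbon held between two ring carbons. O3 now bears the former H9 beside its own hydrogen, and this molecule is water, `O`.

Measured from the minimum at the reactant end of the path, the two barriers share one level, B3LYP-D3(BJ)/def2-SVP in the gas phase, which also gave geometries and harmonic frequencies; in this class one molecule passes through the saddle point. A barrier with zero-point energy is the electronic barrier plus the change in the energy that vibrations retain at absolute zero. This step has an electronic barrier of 88.1 kcal/mol; with zero-point energy it stands at 82.8 kcal/mol: a correction of -5.3 kcal/mol. 34 steps counted for the class: a median correction of -5.5 kcal/mol, four in five between -6.7 kcal/mol and -3.9 kcal/mol; this step's correction lies inside that range. With only the electronic barrier of a further step in hand: take off 5.5 kcal/mol, keep 1.6 kcal/mol as margin; at least four of five counted steps lay inside. Applied here the rule yields 82.6 kcal/mol, the calculation 82.8 kcal/mol; that leaves 0.2 kcal/mol, which is inside the margin.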